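`F/[CH:4]=[CH:1]/[CH:7]=[CH2:9].C/[CH:5]=[CH:8]/C=O`

Bonds to make, noted for my later self: C9-C8 and C4-C5, in `F/[CH:4]=[CH:1]/[CH:7]=[CH2:9].C/[CH:5]=[CH:8]/C=O>>C[C@H:5]1[C@H:4](F)[CH:1]=[CH:7][CH2:9][C@@H:8]1C=O`. C1-C4 drops to a single bond, C9-C7 drops to a single bond, and C8-C5 drops to a single bond, while C7-C1 rises to a double bond. Reading the labels off the drawing: the diene `[CH2:9]=[CH:7]/[CH:1]=[CH:4]/F` runs C4, C1, C7, C9, with the fluorine on C4. The other molecule, `C/[CH:5]=[CH:8]/C=O`, brings C5 and C8, with the methyl group on C5 and the formyl group on C8. The new ring of the product runs C5, C4, C1, C7, C9, C8, six carbons in all, and its ring double bond is C1-C7.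

The step drawn here, read from left to right, is a Diels-Alder reaction.

Geometry note: the saddle point and the minima on both sides were optimised at B3LYP-D3(BJ)/def2-SVP, the geometry's own level. Every other level below is a single point on those structures. At the saddle point the reacting atoms form a ring of six atoms, endo, with the carbonyl group on C8 s-cis.

What I want to keep from this saddle point is how strongly its barrier depends on the level named beside it. What does each change of level do to the number? What barrier stands at each level, once those changes are written down? And what becomes of the reaction energy?

Convention for these notes: unless something else is named, barriers are counted from the separated molecules and given in electronic energy, in the gas phase, at B3LYP-D3(BJ)/def2-SVP.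

The shifts come before anything else, one level at a time, always starting from the geometry's own level. To begin, in electronic energy in the gas phase, the change from B3LYP-D3(BJ)/def2-SVP to B3LYP/6-31G(d)//B3LYP-D3(BJ)/def2-SVP raises the barrier, counted from the separated molecules, by 10.1 kcal/mol. Next, in electronic energy in the gas phase, the change from B3LYP-D3(BJ)/def2-SVP to M06-2X/def2-TZVP//B3LYP-D3(BJ)/def2-SVP raises the barrier, counted from the separated molecules, by 5.7 kcal/mol. Third, in electronic energy in the gas phase, the change from B3LYP-D3(BJ)/def2-SVP to ωB97X-D/def2-TZVP//B3LYP-D3(BJ)/def2-SVP raises the barrier, counted from the separated molecules, by 8.6 kcal/mol.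

Now the barriers themselves, in the same order, with the geometry's own level at the head of the list. The computed starting point is a barrier that comes to 12.3 kcal/mol above the separated molecules, in electronic energy at B3LYP-D3(BJ)/def2-SVP in the gas phase. Then comes a barrier that comes to 22.4 kcal/mol above the separated molecules, in electronic energy at B3LYP/6-31G(d)//B3LYP-D3(BJ)/def2-SVP in the gas phase. The third entry in my notes is a barrier that comes to 18.0 kcal/mol above the separated molecules, in electronic energy at M06-2X/def2-TZVP//B3LYP-D3(BJ)/def2-SVP in the gas phase. The list closes with a barrier that comes to 20.9 kcal/mol above the separated molecules, in electronic energy at ωB97X-D/def2-TZVP//B3LYP-D3(BJ)/def2-SVP in the gas phase.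

The other end of the path gets its own paragraph, with the levels again in the same order. For the two sides of the drawn reaction, the calculation yields a reaction energy of -42.2 kcal/mol between the separate, relaxed molecules of the two sides, in electronic energy at B3LYP-D3(BJ)/def2-SVP in the gas phase. Second in the list stands a reaction energy of -32.4 kcal/mol between the separate, relaxed molecules of the two sides, in electronic energy at B3LYP/6-31G(d)//B3LYP-D3(BJ)/def2-SVP in the gas phase. Third stands a reaction energy of -41.6 kcal/mol between the separate, relaxed molecules of the two sides, in electronic energy at M06-2X/def2-TZVP//B3LYP-D3(BJ)/def2-SVP in the gas phase. The closing entry is a reaction energy of -41.7 kcal/mol between the separate, relaxed molecules of the two sides, in electronic energy at ωB97X-D/def2-TZVP//B3LYP-D3(BJ)/def2-SVP in the gas phase.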